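The step as drawn is `C/[CH:2]=N/C[C:4](=O)[OH:8]>>C[C:2]1=NC[C:4]1=O.[OH2:8]`. In this step, as in every member of its class, a carbon-carbon bond forms, a hydrogen-oxygen bond forms, a carbon-hydrogen bond breaks and a carbon-oxygen bond breaks; the members are steps that start from one molecule, all from two public data sets and recomputed here. For the class it counts which bonds change and which of them share an atom, nothing else in the molecule; no member has more than 10 non-hydrogen atoms. C4-C2 forms, O8-H2 forms, C2-H2 breaks and C4-O8 breaks. The one starting molecule is an imine that also carries a carboxylic acid. C2 is the imine carbon: it bears a methyl group, the hydrogen H2 and a double bond to nitrogen. That nitrogen is joined to a methylene group, and the methylene carbon is joined to C4, the acid carbon. C4 bears a carbonyl oxygen and the hydroxyl oxygen O8, and O8 bears its own hydrogen. C2 and C4 have the nitrogen and the methylene carbon between them. H2 is the only hydrogen on C2. At the saddle point the reacting atoms C2, H2, O8 and C4 form a ring of four atoms. New in the cyclic product is a ring of four atoms that holds C2, the nitrogen, the methylene carbon and C4. C2 now bears C4 where it bore H2, and C4, a ketone carbon, bears C2 where it bore O8. The second product is water, built from O8, its own hydrogen and H2. The two barriers told here count from the minimum at the reactant end of the path; in this class one molecule passes through the saddle point; all at B3LYP-D3(BJ)/def2-SVP in the gas phase, the geometries and harmonic frequencies too. The zero-point energy is the vibrational energy left at absolute zero; the saddle point's share less the starting point's is added to the electronic barrier. This step's barrier is 84.6 kcal/mol in electronic energy and 79.9 kcal/mol with zero-point energy: a correction of -4.7 kcal/mol. Four in five of 34 counted steps of the class show a correction from -6.7 kcal/mol to -3.9 kcal/mol, median -5.5 kcal/mol; this step's correction lies inside that range. With 5.5 kcal/mol taken off, the electronic barrier met the barrier with zero-point energy within 1.6 kcal/mol in at least four of five counted steps; the same serves for a further step of the class. For this step the median correction gives 79.1 kcal/mol, the computed barrier 79.9 kcal/mol: a gap of 0.8 kcal/mol, inside the margin.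

How often such an estimate holds was counted on some computed cases of the class; for further cases it may hold less often.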